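The groups at the reacting atoms can be read straight off the drawing: `c1ccc(O/[CH:8]=[CH:9]/[CH2:3][N:4]=[N+:2]=[N-:7])cc1>>c1ccc(O[C@@H:8]([N:7]=[N+:2]=[N-:4])[CH:9]=[CH2:3])cc1`. As drawn, from left to right, this step is a [3,3]-sigmatropic shift of an allylic azide (Winstein rearrangement). In the reactant, a phenoxy group sits on C8, with its oxygen bonded directly to this alkene carbon, and C8 shares its double bond with C9, which carries one hydrogen. The phenoxy group and the methylene carbon C3 are drawn trans across that double bond. C3 carries two hydrogens and the azide, attached through N4. Along the azide chain, N4 is bonded to N2, which has a formal positive charge, and N2 is bonded to N7, the end atom, with a formal negative charge. In the product, N7 is the azide atom on carbon: the N7-C8 bond forms and the N4-C3 bond breaks. C3-C9 rises to a double bond and C9-C8 drops to a single bond, which makes C3 the methylene end of a vinyl group. N4 is now the end atom of the azide and has the formal negative charge. C8 is a stereocentre in the product, drawn as one mirror form, with hydrogen, the phenoxy oxygen, N7 and C9 around it. The structures are the gas-phase ones throughout, and a solvent model is laid on them in single-point calculations; a barrier is counted from the reactant at its lowest located minimum; barriers are told in electronic energy, at B3LYP-D3(BJ)/def2-SVP. This step's barrier is 21.6 kcal/mol in the gas phase and 20.5 kcal/mol in a conductor-like polarizable continuum model of toluene; the shift with the change of medium is -1.1 kcal/mol. With 140 steps of this class counted, the barrier shifts by a median of -0.9 kcal/mol, in eight of ten steps by -1.4 kcal/mol to -0.4 kcal/mol; this step is one of the counted; it lies within that span. As for a further step of this class, the class's rule gives that step's barrier in the conductor-like model of toluene as the one in the gas phase less 0.9 kcal/mol; the margin that goes with the estimate is 0.5 kcal/mol, the span's greatest distance from the median; the margin is as wide as the shift scatters in the class and says nothing of a model's accuracy; at 0.5 kcal/mol the margin is over half of the median's 0.9 kcal/mol: the rule says which way the barrier shifts rather than how far. Worked through for this step, 21.6 kcal/mol less 0.9 kcal/mol equals 20.7 kcal/mol; computed in the conductor-like model of toluene, the barrier is 20.5 kcal/mol, a distance of 0.2 kcal/mol, inside the margin; the barrier in the gas phase, left as it is, lies 1.1 kcal/mol from the value computed in the conductor-like model of toluene.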